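Student: Looking at `COc1cccc(C[CH2:9][C:4](=O)[CH:7]=[N+:5]=[N-:2])c1>>COc1cccc(C[CH2:9][CH:7]=[C:4]=O)c1.[N:5]#[N:2]`, do I read it correctly that C9-C7 has to be made while C9-C4 and C7-N5 have to be broken?

Tutor: Yes, those are the three bonds that are made and broken. As drawn, from left to right, this step is a Wolff rearrangement. Let us walk along the reactant, which is one molecule with a benzene ring at one end of a chain and a diazo group at the other. The ring carries a methoxy group and, meta to it, the chain, which begins with an unlabelled methylene group. The next chain atom is C9, a second methylene carbon with two hydrogens, and it is bonded to C4, the carbonyl carbon. C4 bears its oxygen and is bonded on its other side to C7. C7 carries one hydrogen and the diazo group: it is double-bonded to N5, and N5 is double-bonded to the terminal N2. N5 bears a formal plus charge and N2 a formal minus charge. The reacting atoms are therefore the unbranched run C9, C4, C7, N5, N2, and the ring and the methoxy group stand outside it.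

Now the changes. C7-N5 breaks, and N5 leaves with N2 as a neutral molecule of nitrogen. N5-N2, drawn double in the reactant, is the triple bond of that molecule. C9-C4 breaks as well, and C9 takes its two hydrogens and the rest of the chain across to C7, where C9-C7 is the new bond. C4-C7 rises to a double bond. The organic product is a ketene: C4 now bears two double bonds, one to C7 and one to its oxygen, C7 bears C9 and one hydrogen, and no formal charge remains.

Gas phase, electronic energies, barriers from the reactant at its lowest located minimum; the geometries come from B3LYP-D3(BJ)/def2-SVP. 42.8 kcal/mol at B3LYP/def2-SVP, 43.2 kcal/mol at B3LYP-D3(BJ)/def2-SVP: this step's barrier moves by +0.4 kcal/mol between the two. The 97 steps of its class computed alike show 0.0 kcal/mol in the median for that change, eight of ten between -0.7 kcal/mol and +0.8 kcal/mol: this step lies inside that span. The class's median move, 0.0 kcal/mol, is small: what counts on a next step of this class computed alike is the allowance: the barrier at B3LYP/def2-SVP with the median added came within 0.8 kcal/mol of the barrier at B3LYP-D3(BJ)/def2-SVP in eight of ten or more of these steps. For this step the sum is 42.8 kcal/mol and the barrier at B3LYP-D3(BJ)/def2-SVP 43.2 kcal/mol: 0.4 kcal/mol apart, within the allowance. With the geometries unchanged, a better level, ωB97M-V/def2-TZVP, gives this step a barrier of 32.7 kcal/mol.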